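`C[CH2:7][OH:6].COc1ccccc1[N:2]=[CH2:4]`

What is the barrier of the step below, and how does its value depend on the kind of energy and on the starting point of the count? In the alcohol, C7 carries a methyl group, the oxygen O6 and the hydrogen H7, and O6 carries H6. In the imine, N2 carries an aromatic ring with a methoxy group ortho to it, and N2 is double-bonded to C4, an unsubstituted methylene end. The step as drawn is `C[CH2:7][OH:6].COc1ccccc1[N:2]=[CH2:4]>>C[CH:7]=[O:6].COc1ccccc1[NH:2][CH3:4]`. The step drawn here, read from left to right, is an uncatalysed transfer of two hydrogens from an alcohol to an imine. The bonds H7-C4 and H6-N2 form, while H7-C7 and O6-H6 break. C7-O6 rises to a double bond and C4-N2 drops to a single bond.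

The forecaster reasoned that the alcohol would hand over a hydride-like hydrogen and a proton in one motion. The forecaster thought the methyl group on C7 should help slightly. The forecaster reasoned that with no catalyst the step would have to stretch a carbon-hydrogen and an oxygen-hydrogen bond at once, and that this would make the climb hard. The forecaster reasoned that hydrogenating an imine would release more energy than hydrogenating an aldehyde. It concluded that the exchange should run downhill.

The level is ωB97M-V/def2-TZVP//B3LYP-D3(BJ)/def2-SVP in the gas phase, the energies are given in electronic energy and a barrier is counted from the separated molecules, unless something else is named. The calculation finds a barrier that comes to 26.0 kcal/mol above the separated molecules, in electronic energy at ωB97M-V/def2-TZVP//B3LYP-D3(BJ)/def2-SVP in the gas phase. The blind forecast of 38.0 kcal/mol for the barrier in electronic energy above the separated molecules at ωB97M-V/def2-TZVP//B3LYP-D3(BJ)/def2-SVP in the gas phase was 12.0 kcal/mol too high.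

The zero-point correction gives a barrier that comes to 24.1 kcal/mol above the separated molecules, in electronic energy with zero-point energy at ωB97M-V/def2-TZVP//B3LYP-D3(BJ)/def2-SVP in the gas phase. The enthalpy scale shows a barrier that comes to 23.2 kcal/mol above the separated molecules, in enthalpy at ωB97M-V/def2-TZVP//B3LYP-D3(BJ)/def2-SVP in the gas phase. The quantity that enters the rate of a step is the gap between the transition state and its reactants with heat and entropy both counted. The free-energy scale then shows a barrier that comes to 36.5 kcal/mol above the separated molecules, in free energy (harmonic, 1 atm) at ωB97M-V/def2-TZVP//B3LYP-D3(BJ)/def2-SVP in the gas phase. Going from electronic energy to free energy (harmonic, 1 atm) at B3LYP-D3(BJ)/def2-SVP in the gas phase raises the barrier, counted from the separated molecules, by 10.5 kcal/mol. The treatment of the low modes yields a barrier that comes to 37.1 kcal/mol above the separated molecules, in free energy (low modes after Grimme, 1 atm) at ωB97M-V/def2-TZVP//B3LYP-D3(BJ)/def2-SVP in the gas phase. The change of standard state leaves a barrier that comes to 34.6 kcal/mol above the separated molecules, in free energy (harmonic, 1 M) at ωB97M-V/def2-TZVP//B3LYP-D3(BJ)/def2-SVP in the gas phase and a barrier that comes to 35.2 kcal/mol above the separated molecules, in free energy (low modes after Grimme, 1 M) at ωB97M-V/def2-TZVP//B3LYP-D3(BJ)/def2-SVP in the gas phase.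

So far every count has begun at the separated molecules. The two partners also form a complex at the reactant end of the path, and this minimum is a starting point of its own. That minimum carries a barrier that comes to 34.0 kcal/mol above the complex of the two partners, in electronic energy at ωB97M-V/def2-TZVP//B3LYP-D3(BJ)/def2-SVP in the gas phase. The free-energy counterpart is a barrier that comes to 31.7 kcal/mol above the complex of the two partners, in free energy (low modes after Grimme, 1 atm) at ωB97M-V/def2-TZVP//B3LYP-D3(BJ)/def2-SVP in the gas phase. Counted from the complex of the two partners the barrier in electronic energy at B3LYP-D3(BJ)/def2-SVP in the gas phase is 13.5 kcal/mol higher than counted from the separated molecules. Keep basis-set superposition in mind: with a double-zeta basis, partners that sit close use each other's basis functions, so the complex and the saddle point both come out a few kcal/mol too low relative to the separated molecules.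

The step leads to `CC=O` and `CNc1ccccc1OC`. The two sides show a reaction energy that comes to -15.1 kcal/mol between the separate, relaxed molecules of the two sides, in electronic energy at ωB97M-V/def2-TZVP//B3LYP-D3(BJ)/def2-SVP in the gas phase. The blind forecast of -5.0 kcal/mol for the reaction energy in electronic energy between the separate, relaxed molecules of the two sides at ωB97M-V/def2-TZVP//B3LYP-D3(BJ)/def2-SVP in the gas phase was 10.1 kcal/mol too high. The path has a reaction energy that comes to -8.4 kcal/mol between the minima at the two ends of the path, in electronic energy at ωB97M-V/def2-TZVP//B3LYP-D3(BJ)/def2-SVP in the gas phase. The same path also has a reaction energy that comes to -7.4 kcal/mol between the minima at the two ends of the path, in electronic energy at B3LYP-D3(BJ)/def2-SVP in the gas phase.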